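How high is the barrier for `C[C:8](C)=[N+:5]=[N-:6].C[C:2]#[C:3]C1OCCO1>>C[C:8]1(C)[N:5]=[N:6][C:2](C)=[C:3]1C1OCCO1`, and what does its transition state look like?

On seeing these structures, the forecaster thought that the two methyl groups on C8 would make that carbon the more reactive end of its molecule. We will walk through that reasoning at an easy pace and open the calculation only afterwards, so keep the drawing in front of you.

As drawn, from left to right, this step is a 1,3-dipolar cycloaddition of a diazo compound to an alkyne. Partner A is `C[C:8](C)=[N+:5]=[N-:6]`, which bears N5, N6 and C8, and partner B is `C[C:2]#[C:3]C1OCCO1`, which bears C2 and C3.

Read the drawing atom by atom. In partner A, C8 carries two methyl groups and a double bond to N5, and N5 is bonded to N6. N5 has the formal positive charge and N6 the formal negative one. In partner B, a triple bond joins C2 and C3. C2 carries a methyl group, and C3 carries a ring of five atoms with two oxygens in it. Two bonds form, C8-C3 and N6-C2, and they close a new five-membered ring made of C8, N5, N6, C2 and C3. On the way, C8-N5 drops to a single bond and C2-C3 to a double bond. Anyone can take all of this from the picture, with no computer at hand.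

Now back to the forecaster. It reasoned that the ring on C3 would act as a mild withdrawing acetal group and that a conjugating acceptor would be missing. The forecaster expected the gap between donor and acceptor orbitals to stay large for that reason. It reasoned that such a gap would keep the barrier up, and it expected the bending of the linear alkyne to add a further cost. The forecaster guessed a definite value for the barrier on those grounds.

The two new bonds came next. The forecaster expected C8-C3 to be the more advanced of the two at the transition state. It reasoned that the reactive carbon C8 would reach for the acetal-bearing C3, while N6-C2 should trail at the methyl-bearing end. The forecaster guessed a separate length for each, with the carbon-carbon distance the shorter one.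

One question remained, the place of the transition state on the path. The forecaster reasoned that the step would be strongly exothermic. It concluded that the transition state should sit early, with both new bonds still long and the alkyne only partly bent.

Now for the calculation, which speaks to these points one at a time. What follows is electronic energy at ωB97M-V/def2-TZVP on geometries from B3LYP-D3(BJ)/def2-SVP in the gas phase, with each barrier counted from the complex of the two partners, wherever nothing else is named.

Start with the energy needed to get over the top. The calculation arrives at a barrier of 16.8 kcal/mol in electronic energy above the complex of the two partners at ωB97M-V/def2-TZVP//B3LYP-D3(BJ)/def2-SVP in the gas phase. The blind forecast of 20.0 kcal/mol for the barrier in electronic energy above the complex of the two partners at ωB97M-V/def2-TZVP//B3LYP-D3(BJ)/def2-SVP in the gas phase turned out 3.2 kcal/mol too high.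

Set the two ends of the path against each other and the computed result is a reaction energy of -57.0 kcal/mol in electronic energy between the minima at the two ends of the path at ωB97M-V/def2-TZVP//B3LYP-D3(BJ)/def2-SVP in the gas phase.

Let us look at the geometry now, one new bond at a time. The optimised structure has C8-C3 at 2.33 Å at the transition state. The forecast of 2.22 Å for C8-C3 turned out 0.11 Å too short, which counts as a hit.

The other new bond comes in with N6-C2 at 2.32 Å. The forecast of 2.62 Å for N6-C2 turned out 0.30 Å too long.

For scale, the finished ring has C8-C3 at 1.51 Å at the product end of the path and N6-C2 at 1.44 Å.

Turn next to the frontier orbitals of the two partners. Partner A has the HOMO of partner A at -5.4 eV at B3LYP-D3(BJ)/def2-SVP and the LUMO of partner A at -1.0 eV at B3LYP-D3(BJ)/def2-SVP. Partner B has the HOMO of partner B at -7.0 eV at B3LYP-D3(BJ)/def2-SVP and the LUMO of partner B at 0.9 eV at B3LYP-D3(BJ)/def2-SVP. The gap from the HOMO of partner A to the LUMO of partner B at B3LYP-D3(BJ)/def2-SVP, 6.2 eV, is larger than the gap from the HOMO of partner B to the LUMO of partner A at B3LYP-D3(BJ)/def2-SVP, 5.9 eV.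

Before we go on to charges and bonds, one word on what those terms mean: the charges are IAO charges and the bond orders are of Wiberg's kind, in the IAO basis, at B3LYP-D3(BJ)/def2-SVP.

Follow the four atoms of the new bonds, each at two points of the path. C8 holds -0.06 e on C8 at the reactant end of the path and 0.04 e on C8 at the transition state. N6 holds -0.20 e on N6 at the reactant end of the path and -0.13 e on N6 at the transition state. C3 shows -0.12 e on C3 at the reactant end of the path and -0.16 e on C3 at the transition state. C2 shows -0.01 e on C2 at the reactant end of the path and -0.04 e on C2 at the transition state.

Now look at the bonds themselves. The bond order of C8-C3 at the transition state, 0.26, and that of N6-C2, 0.24, are about the same. Among the bonds already present in the partners stand a bond order of 1.30 for C8-N5 at the transition state, a bond order of 2.50 for C3-C2 and a bond order of 2.27 for N5-N6.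

How far have the new bonds come? C8-C3 has covered 26% of the way to its product bond order, and N6-C2 has covered 22% of the way to its product bond order. On average the two forming bonds stand at 24% of their change in bond order. Along the path the bonds change in one stage.

That leaves the place of the transition state on the path. The blind forecast that the transition state would be early holds: the saddle point is early.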